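Let us put the two reactants next to each other and look for the single change. The hydrogen member is `C=[CH:3][O:5][CH:2]=[CH2:9]`, and in the diazenyl (trans) member, `[H]/N=N/[C:2](=[CH2:9])[O:5][CH:3]=C`, the hydrogen on C2 is replaced by a diazenyl group. Everything else is drawn alike. With labels, the parent step is `C=[CH:3][O:5][CH:2]=[CH2:9]>>C=[CH:3][CH2:9][CH:2]=[O:5]`, and the substituted one is `[H]/N=N/[C:2]([O:5][CH:3]=C)=[CH2:9]>>[H]/N=N/[C:2](=[O:5])[CH2:9][CH:3]=C`.

Where does C2 sit among the reacting atoms? In the reactant C2 is bonded to O5 and doubly bonded to C9. In the product C3-C9 is the new bond, C3-O5 is lost, C2-O5 rises to a double bond and C2-C9 drops to a single bond. C2 keeps both of its neighbours. The group stands on an atom that is bonded to both O5 and C9, the two atoms that exchange C3 between them. At the saddle point the reacting atoms C3, O5, C2 and C9 form a ring of four atoms.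

That leaves us with questions for the board. What does the group on C2 do to the barrier? How do the two changing bonds to C3 look at each saddle point? Where does each reaction come out in energy?

We need a convention for the energies: the level is B3LYP-D3/TZVP in the gas phase and the energies are given in electronic energy, unless something else is named; a barrier is counted from the reactant as the data set optimised it on its own. The energies are the RGD1 data set's own, at B3LYP-D3/TZVP; the set assigned each saddle point to its reaction with a trained classifier and reports no path followed from any of them at a DFT level; bond orders and charges are ours, at B3LYP-D3(BJ)/def2-SVP on the data set's geometries. On the barriers, going from the hydrogen member to the diazenyl (trans) member lowers the barrier in electronic energy at B3LYP-D3/TZVP in the gas phase (above the reactant as the data set optimised it on its own) by 6.1 kcal/mol, from 73.8 kcal/mol to 67.7 kcal/mol.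

Now the two saddle points, side by side. O5 is bonded to the substituted carbon, and the bond it gives up is C3-O5. For that bond the optimised structures tell us that C3-O5 at the transition state of the hydrogen member, 1.85 Å, is longer than that bond at the transition state of the diazenyl (trans) member, 1.70 Å. C9 is the other neighbour of C2, and it takes up C3. For the forming bond we find that C3-C9 at the transition state of the hydrogen member, 2.15 Å, is longer than that bond at the transition state of the diazenyl (trans) member, 2.00 Å.

Lengths are one way to describe a saddle point, and bond orders are another. For these, by bond order is meant the Wiberg bond order in the IAO basis, at B3LYP-D3(BJ)/def2-SVP on the data set's geometries. On that scale, the two members are about the same in the mean share of their change in bond order that the two forming and breaking bonds have made and the synchronicity, all at the transition state. As for the position of each saddle point between its two sides, the transition state is central in both members.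

Next, the product side of each member. The product of the parent is `C=CCC=O` and that of the substituted member is `[H]/N=N/C(=O)CC=C`, where the diazenyl group stands on the carbonyl carbon. In the calculation, the reaction energy in electronic energy at B3LYP-D3/TZVP in the gas phase (between the molecules of the two sides, each as the data set optimised it on its own) for the hydrogen member, -15.0 kcal/mol, is higher than that for the diazenyl (trans) member, -17.7 kcal/mol.

And the distance between C3 and C9 at the transition state, set against the barrier?

In this pair the lower barrier in electronic energy at B3LYP-D3/TZVP in the gas phase goes with the shorter C3-C9 distance at the transition state.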